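`[CH:1]#[N+:3][NH-:6].CCCC[C:7]#[CH:2]`

Look at what sits on the reacting atoms. In one molecule, C1 carries a single hydrogen and is triply bonded to N3, which bears the positive charge. N3 is joined to N6, which carries a hydrogen and the negative charge. In the other molecule, the triple bond runs from C2, a terminal carbon with its hydrogen, to C7, which carries the butyl chain. Here is the step as drawn: `[CH:1]#[N+:3][NH-:6].CCCC[C:7]#[CH:2]>>CCCC[c:7]1[cH:1][n:3][nH:6][cH:2]1`.

The step drawn here, read from left to right, is a 1,3-dipolar cycloaddition of a nitrile imine to an alkyne.

Now read the product. C1 is joined to C7 and N6 is joined to C2, so a ring of five atoms closes, and the butyl chain stays on C7.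

How high is the barrier of this step? And when you quote "the barrier", which number do you mean? Keep both questions open for a moment, because one saddle point can be quoted in several kinds of energy, at several levels and in several media.

Here the level is ωB97M-V/def2-TZVP//B3LYP-D3(BJ)/def2-SVP in the gas phase, energies are told in electronic energy and a barrier is measured from the separated molecules, save where something else is named. Take the bare electronic energy as your starting point: the calculation places the saddle point at a barrier that comes to 10.6 kcal/mol in electronic energy above the separated molecules at ωB97M-V/def2-TZVP//B3LYP-D3(BJ)/def2-SVP in the gas phase.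

What comes next? Zero-point energy is the vibrational energy that a molecule keeps even in its lowest state, and the bare electronic energy leaves it out. Include it and you have a barrier that comes to 11.6 kcal/mol in electronic energy with zero-point energy above the separated molecules at ωB97M-V/def2-TZVP//B3LYP-D3(BJ)/def2-SVP in the gas phase. Enthalpy comes next, with a barrier that comes to 11.1 kcal/mol in enthalpy above the separated molecules at ωB97M-V/def2-TZVP//B3LYP-D3(BJ)/def2-SVP in the gas phase. And free energy? The harmonic treatment gives a barrier that comes to 22.5 kcal/mol in free energy (harmonic, 1 atm) above the separated molecules at ωB97M-V/def2-TZVP//B3LYP-D3(BJ)/def2-SVP in the gas phase. Treat the low modes after Grimme and you arrive at a barrier that comes to 23.2 kcal/mol in free energy (low modes after Grimme, 1 atm) above the separated molecules at ωB97M-V/def2-TZVP//B3LYP-D3(BJ)/def2-SVP in the gas phase. Now change the standard state: the harmonic treatment gives a barrier that comes to 20.6 kcal/mol in free energy (harmonic, 1 M) above the separated molecules at ωB97M-V/def2-TZVP//B3LYP-D3(BJ)/def2-SVP in the gas phase, and the Grimme treatment gives a barrier that comes to 21.3 kcal/mol in free energy (low modes after Grimme, 1 M) above the separated molecules at ωB97M-V/def2-TZVP//B3LYP-D3(BJ)/def2-SVP in the gas phase.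

What do other levels say on the same geometries? One set of structures, the saddle point and the minima on both sides as optimised at B3LYP-D3(BJ)/def2-SVP, gives a barrier in electronic energy above the separated molecules in the gas phase of 7.7 kcal/mol at B3LYP-D3(BJ)/def2-SVP, 11.1 kcal/mol at B3LYP/6-31G(d), 10.3 kcal/mol at ωB97X-D/def2-SVP and 10.6 kcal/mol at ωB97M-V/def2-TZVP. Set against the geometry's own level, in electronic energy in the gas phase, the change from B3LYP-D3(BJ)/def2-SVP to B3LYP/6-31G(d)//B3LYP-D3(BJ)/def2-SVP raises the barrier, counted from the separated molecules, by 3.4 kcal/mol. Likewise, in electronic energy in the gas phase, the change from B3LYP-D3(BJ)/def2-SVP to ωB97X-D/def2-SVP//B3LYP-D3(BJ)/def2-SVP raises the barrier, counted from the separated molecules, by 2.6 kcal/mol.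

The last variation you can make is the medium. The barrier, counted from the separated molecules, rises by 1.3 kcal/mol on the way from the gas phase into a conductor-like polarizable continuum model of toluene, at B3LYP-D3(BJ)/def2-SVP, in electronic energy. Stay with that solvent: the barrier, counted from the separated molecules, moves by 0.6 kcal/mol on the way from the gas phase into the SMD (solvation model based on density) continuum model of toluene, at B3LYP-D3(BJ)/def2-SVP, in electronic energy: the two values count as about the same. Turn to the other solvent, and the barrier, counted from the separated molecules, rises by 2.3 kcal/mol on the way from the gas phase into a conductor-like polarizable continuum model of acetonitrile, at B3LYP-D3(BJ)/def2-SVP, in electronic energy. One more entry completes the set: the barrier, counted from the separated molecules, rises by 1.4 kcal/mol on the way from the gas phase into the SMD (solvation model based on density) continuum model of acetonitrile, at B3LYP-D3(BJ)/def2-SVP, in electronic energy.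

Where does the step lead? The step has a reaction energy of -101.2 kcal/mol in electronic energy between the minima at the two ends of the path at B3LYP-D3(BJ)/def2-SVP in the gas phase. The calculation finds a reaction energy of -103.9 kcal/mol in electronic energy between the minima at the two ends of the path at ωB97M-V/def2-TZVP//B3LYP-D3(BJ)/def2-SVP in the gas phase.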